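Bonds to make and bonds to break can be read from the atom labels in this drawing: `C[CH:3](C)[CH3:1].N/[CH:8]=[CH:7]\O>>C[C:3](C)=[CH2:1].N[CH2:8][CH2:7]O`. The steps of one class all share one pattern of changing bonds between the same elements; in this step two carbon-hydrogen bonds form, two carbon-hydrogen bonds break, a carbon-carbon single bond becomes a double bond and a carbon-carbon double bond becomes a single bond; the members are steps that start from two molecules, taken from a public data set and computed anew. Membership goes by the changing bonds and by which of them share an atom, not by what else the molecules bear; the largest member has 10 non-hydrogen atoms.

C8-H1 and C7-H3 have to be made, and C1-H1 and C3-H3 have to be broken: H1 passes from C1 to C8, and H3 passes from C3 to C7. One molecule is isobutane, a saturated hydrocarbon. Its central carbon, C3, bears H3, two methyl groups and C1, and C1 is itself a methyl carbon that carries H1. The other molecule is a two-carbon alkene with a different group at each end of its double bond: C8 bears an amino group and one hydrogen, and C7 bears a hydroxyl group and one hydrogen. At the saddle point the reacting atoms form a ring of six atoms: C3, C1, H1, C8, C7 and H3. C3-C1 rises to a double bond, and the product is isobutene: C1 is now a methylene end, and C3 bears no hydrogen. C8-C7 drops to a single bond, and the product is ethanolamine: C8 now bears the amino group and two hydrogens, and C7 bears the hydroxyl group and two hydrogens.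

In this class two molecules meet at the saddle point; level, geometries and harmonic frequencies: B3LYP-D3(BJ)/def2-SVP, gas phase; both barriers count from the separated molecules. A barrier with zero-point energy is the electronic barrier plus the change in the energy that vibrations retain at absolute zero. For this step the calculation gives 48.4 kcal/mol in electronic energy and 44.7 kcal/mol with zero-point energy: its correction is -3.7 kcal/mol. Over 74 counted steps of the class: a median correction of -3.3 kcal/mol, -4.0 kcal/mol to -2.7 kcal/mol for four in five; this step's correction lies inside that range. The rule to carry over: electronic barrier less 3.3 kcal/mol gives the barrier with zero-point energy, within 0.7 kcal/mol for at least four in five counted steps. Here: 48.4 kcal/mol less 3.3 kcal/mol leaves 45.1 kcal/mol, against 44.7 kcal/mol computed: 0.4 kcal/mol apart, inside the margin. This step's electronic barrier is better taken from ωB97M-V/def2-TZVP, which on the same geometries gives 57.5 kcal/mol.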